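In `CC[S:6][O:1][CH2:8][C:9]#[C:2]c1ccccc1>>CC[S@@:6](=[O:1])[C:2](c1ccccc1)=[C:9]=[CH2:8]` the bond to be made is C2-S6 and the bond to be broken is C8-O1. The step drawn here, read from left to right, is a [2,3]-sigmatropic rearrangement of a propargylic sulfenate to an allenyl sulfoxide.

What is the molecule on the left? It is an open chain with a phenyl ring at one end and an ethyl group at the other. The ethyl group sits on S6, and S6 is singly bonded to O1. O1 is bonded to the methylene carbon C8, and C8 to C9. C9 is joined by a triple bond to C2, which carries the phenyl ring.

What is the molecule on the right? S6 holds the ethyl group, O1 and C2, and the drawing gives it a defined configuration. C2 carries the phenyl ring and a double bond to C9, and C9 has a second double bond to C8, a methylene end.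

Which atoms do the new and the lost bond concern? The new bond joins sulfur to the alkyne carbon that bears the phenyl ring. The lost bond parts oxygen from the methylene carbon.

Which other bonds are drawn differently? O1-S6 rises to a double bond, and C9-C8 rises to a double bond. C2-C9 is triple on the left and double on the right.

What do the reacting atoms form at the transition state? S6, O1, C8, C9 and C2 form a ring of five atoms.

The energies are electronic, in the gas phase; each reaction energy is taken between the reactant and the product, each at its lowest located minimum; both levels are run on one set of geometries, from B3LYP-D3(BJ)/def2-SVP. For this step the calculation gives a reaction energy of 6.4 kcal/mol at B3LYP-D3(BJ)/def2-SVP and of -2.2 kcal/mol at ωB97M-V/def2-TZVP, a shift of -8.6 kcal/mol; the two levels give the reaction energy opposite signs. Among the 89 steps counted for this class, shifts run from -9.2 kcal/mol to -6.7 kcal/mol in eight cases of ten, with a median of -7.8 kcal/mol; this step is among those counted and lies inside that span. Given a further step of the class, the estimate of the reaction energy at ωB97M-V/def2-TZVP is the value at B3LYP-D3(BJ)/def2-SVP less 7.8 kcal/mol, allowing 1.4 kcal/mol, that span's farthest reach from its median; such a margin covers the move from one level to the other and says nothing of the error left at the second. Applied to this step, the rule turns 6.4 kcal/mol into -1.4 kcal/mol (less 7.8 kcal/mol); the calculation at ωB97M-V/def2-TZVP has -2.2 kcal/mol, a gap of 0.8 kcal/mol, inside the margin.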